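Can you take me through this step from its structures, before any numbers come in?

Gladly, and we begin with what sits at the reacting atoms of the step as drawn: `C/[N:4]=[C:5](\c1ccco1)[O:7][c:9]1ccccc1>>C[N:4]([C:5](c1ccco1)=[O:7])[c:9]1ccccc1`. On the left, N4 carries a methyl group and is joined by a double bond to C5. C5 bears a furan ring, attached through the ring carbon next to the furan oxygen, and it has a single bond to O7. O7 links C5 to C9, which is one of the six carbons of a phenyl ring. Neither ring carries a substituent, and neither molecule carries a formal charge.

The step drawn here, read from left to right, is a Chapman rearrangement.

The molecule on the left is an imidate: one carbon, C5, has a double bond to nitrogen and a single bond to an oxygen, and that oxygen holds the phenyl ring. The molecule on the right is an amide. In it, N4 has three single bonds, to the methyl carbon, to C5 and to C9. C5 has a double bond to O7 and a single bond to the furan ring, and O7 is now a carbonyl oxygen with no second partner.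

Now take the bonds one at a time. The new bond is C9-N4, between the phenyl carbon and the nitrogen. C9-O7 breaks, so C9 passes from O7 to N4. The atom it leaves and the atom it reaches are separated by C5 alone. As drawn, C5-N4 drops to a single bond, and O7-C5 rises to a double bond.

Electronic energies in the gas phase are used throughout; a reaction energy is the difference between the reactant and the product, each at its lowest located minimum; both levels are run on one set of geometries, from B3LYP-D3(BJ)/def2-SVP. At B3LYP-D3(BJ)/def2-SVP this step's reaction energy is -20.6 kcal/mol; at B3LYP-D3(BJ)/def2-TZVP it is -20.0 kcal/mol; the shift is +0.6 kcal/mol. In this class, with 151 steps counted, the median shift is +1.0 kcal/mol and eight of ten fall between +0.2 kcal/mol and +1.6 kcal/mol; among those counted, this step lies inside that span. For a further step of this class, add 1.0 kcal/mol to its reaction energy at B3LYP-D3(BJ)/def2-SVP to estimate the one at B3LYP-D3(BJ)/def2-TZVP, allowing 0.8 kcal/mol (how far that span reaches from its median); it is the shift's spread that the margin measures: how near either level comes to the true value is another matter. On this step: -20.6 kcal/mol plus 1.0 kcal/mol gives -19.6 kcal/mol; at B3LYP-D3(BJ)/def2-TZVP the calculation gives -20.0 kcal/mol, 0.4 kcal/mol away, inside the margin.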